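Trace the step `COC(=O)[C@@H]1[C@@H](S(C)(=O)=O)[C@@H:9]2[N:1]=[N:6][C@@:7]1(C)[N:4]=[N:2]2>>COC(=O)[C@@H]1[C@@H](S(C)(=O)=O)[CH:9]=[N:1][N:6]=[C:7]1C.[N:2]#[N:4]` along its path, bond by bond, from the reactant end to the product end.

Two bonds have to break, C7-N4 and N2-C9, and no pair of atoms that stands unbonded in the reactant has to be joined. As drawn, from left to right, this step is a retro-Diels-Alder loss of dinitrogen from the bicyclic adduct of an azine and an alkene.

Read the reactant `COC(=O)[C@@H]1[C@@H](S(C)(=O)=O)[C@H:9]2[N:2]=[N:4][C@:7]1(C)[N:6]=[N:1]2` first. C7 and C9 are its two bridgeheads, and three bridges join them: N1 and N6, drawn with a double bond between them; N2 and N4, drawn the same way; and two ring carbons, one carrying the ester group and one carrying the methylsulfonyl group. The carbon with the ester group stands next to C7, and the carbon with the methylsulfonyl group stands next to C9. C7 also carries a methyl group, and C9 carries a hydrogen. Both breaking bonds run to the same nitrogen bridge: N4 is bonded to C7 and N2 is bonded to C9. Each of C7 and C9 gives up one nitrogen neighbour and keeps the other, N6 on C7 and N1 on C9.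

The product `COC(=O)[C@H]1[C:7](C)=[N:6][N:1]=[CH:9][C@@H]1S(C)(=O)=O` is a six-membered ring, and `[N:2]#[N:4]` stands beside it. Inside the ring the drawn double bonds change places: C7-N6 rises to a double bond, C9-N1 rises to a double bond, and N1-N6 drops to a single bond. N4-N2 goes from the double bond of the reactant to the triple bond of dinitrogen.

What follows is electronic energy at B3LYP-D3(BJ)/def2-SVP in the gas phase wherever nothing else is named, with each barrier counted from the minimum at the reactant end of the path. By bond order is meant the Wiberg bond order in the IAO basis.

Where does the transition state lie? The transition state lies at 29% of the stretch of the path in which the bonds change. The bonds to watch are C7-N4 and N2-C9: at 29% of the stretch of the path in which the bonds change the electronic energy at B3LYP-D3(BJ)/def2-SVP in the gas phase is 8.4 kcal/mol above the minimum at the reactant end of the path, with C7-N4 at 1.83 Å (bond order 0.55), N2-C9 at 1.78 Å (0.60). The calculation gives the climb as an 8.4 kcal/mol barrier in electronic energy above the minimum at the reactant end of the path at B3LYP-D3(BJ)/def2-SVP in the gas phase. Beside it stands an 11.7 kcal/mol barrier in electronic energy above the minimum at the reactant end of the path at ωB97M-V/def2-TZVP//B3LYP-D3(BJ)/def2-SVP in the gas phase.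

How far have the bond changes come at the transition state? Judged by how far the bond changes have come at the transition state, 41% on average (under 40% early, over 60% late), the transition state is central; the per cent of the stretch says where it lies on the way, which is another measure.

Do C7-N4 and N2-C9 change together or one after the other? Along the path C7-N4 and N2-C9 change together. The path runs in one stage.

C7-N4 and N2-C9 are the bonds to read again: at 99% of the stretch of the path in which the bonds change the electronic energy at B3LYP-D3(BJ)/def2-SVP in the gas phase is 21.7 kcal/mol below the minimum at the reactant end of the path, with C7-N4 at 2.45 Å (bond order 0.05), N2-C9 at 2.48 Å (0.05). At 99% of that stretch the path is not yet at its end: the energy there lies 18.5 kcal/mol above the minimum at the product end of the path. The step has a reaction energy in electronic energy between the minima at the two ends of the path at B3LYP-D3(BJ)/def2-SVP in the gas phase that comes to -40.2 kcal/mol.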